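`N#CC[C@@H:8]1[CH2:6][CH2:5][C:3]1=O`

A cyanomethyl group sits on C8 and a carbonyl oxygen on C3, and these two carbons are ring neighbours in the reaction as drawn: `N#CC[C@@H:8]1[CH2:6][CH2:5][C:3]1=O>>N#CC[CH:8]=[CH2:6].O=[C:3]=[CH2:5]`. As drawn, from left to right, this step is a [2+2] cycloreversion of a cyclobutanone to a ketene and an alkene. The reactant is one molecule with one four-membered ring. C5 and C6 are its two methylene carbons, and C8 is a stereocentre bearing a single hydrogen beside the cyanomethyl group. The product side holds two molecules. The alkene `[CH2:6]=[CH:8]CC#N` has the cyanomethyl group on C8 and C6 as its methylene end. The ketene `[CH2:5]=[C:3]=O` has C5 as its methylene end and C3 as its carbonyl carbon. Two bonds break, C5-C6 and C8-C3, and they share no atom: they lie on opposite sides of the ring. C5-C3 rises to a double bond, and C6-C8 rises to a double bond. Neither product holds a ring, and the stereocentre at C8 is gone on the product side. Both reaction energies are taken between the separate, relaxed molecules of the two sides, the reactant side's energy being taken off the product side's; in this class one molecule becomes two; the level is B3LYP-D3(BJ)/def2-SVP in the gas phase, for geometries and harmonic frequencies too. This step's reaction energy: 27.6 kcal/mol in electronic energy, 22.6 kcal/mol with zero-point energy; the correction is -5.0 kcal/mol. Zero-point energy is what vibrations hold even at absolute zero; two molecules made from one have fewer vibrations together than the one had. Across all classes, over 8,144 computed steps in which one molecule becomes two (none larger than 24 non-hydrogen atoms), the median of the corrections is -3.8 kcal/mol and four in five fall between -5.0 kcal/mol and -2.4 kcal/mol; where no class is known, take 3.8 kcal/mol off the electronic reaction energy and keep a margin of 1.4 kcal/mol. In this class by itself 53 steps are counted: a median correction of -4.6 kcal/mol, with four in five from -5.0 kcal/mol to -4.4 kcal/mol; this step's own correction lies at the lower end of that range. On a further step of the class the estimate of the reaction energy with zero-point energy is its electronic reaction energy less 4.6 kcal/mol, give or take 0.4 kcal/mol, that range's farthest reach from its median; the margins told here describe the correction's spread, not the reaction energy's accuracy. On this step, by the count of molecules alone, 27.6 kcal/mol less 3.8 kcal/mol gives 23.8 kcal/mol, 1.2 kcal/mol from the computed 22.6 kcal/mol: inside the count's margin of 1.4 kcal/mol. With the class's median instead, 27.6 kcal/mol less 4.6 kcal/mol makes 23.0 kcal/mol, 0.4 kcal/mol away from the computed 22.6 kcal/mol, inside the class's margin of 0.4 kcal/mol; of the two the class's rule lands nearer.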